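How does the barrier of this azide addition respond when the cyclobutyl group on the alkene is replaced by a 1,3-dioxolan-2-yl group?

Let's begin with the groups as drawn. The cyclobutyl member is `COC[N:8]=[N+:9]=[N-:1].C[C:5](C1CCC1)=[CH2:3]>>COC[N:8]1[N:9]=[N:1][C@:5](C)(C2CCC2)[CH2:3]1`. In the azide, N8 carries a methoxymethyl group and N1 is the terminal nitrogen. In the alkene, C3 is the methylene end, while C5 carries a methyl group and the cyclobutyl ring. Two bonds form, N8-C3 and N1-C5. C3-C5 drops to a single bond, and N8-N9 drops to a single bond. The other member is `COC[N:8]=[N+:9]=[N-:1].C[C:5](C1OCCO1)=[CH2:3]>>COC[N:8]1[N:9]=[N:1][C@:5](C)(C2OCCO2)[CH2:3]1`. The one change stands on C5, an atom that gains a bond. In this member, the ring carbon attached to C5 bears two oxygens.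

From the structures alone, what might one say? The forecaster reasoned that neither group was conjugated with the double bond. It reasoned that the carbon with two oxygens would pull density from the alkene by induction. The azide's filled orbital was thought to donate into the alkene's empty orbital, and that orbital should sink with this withdrawal. The forecaster expected the cyclobutyl group to be a weak donor that would make the alkene a poorer acceptor. It expected the 1,3-dioxolan-2-yl member to have the lower barrier, and it judged that the gap would be limited by the lack of conjugation.

Now to the calculation: unless something else is named, an energy here is an electronic energy at ωB97M-V/def2-TZVP on geometries from B3LYP-D3(BJ)/def2-SVP in the gas phase and a barrier is counted from the separated molecules. On the direction of the change, the blind forecast that the 1,3-dioxolan-2-yl member would have the lower barrier holds: the barrier in electronic energy above the separated molecules at ωB97M-V/def2-TZVP//B3LYP-D3(BJ)/def2-SVP in the gas phase for the cyclobutyl member, 21.1 kcal/mol, is higher than that for the 1,3-dioxolan-2-yl member, 18.6 kcal/mol. The blind forecast of 1.5 kcal/mol for the gap by which the 1,3-dioxolan-2-yl member would lie below the other, both barriers taken in electronic energy above the separated molecules at ωB97M-V/def2-TZVP//B3LYP-D3(BJ)/def2-SVP in the gas phase, came out 1.0 kcal/mol too small, which counts as a hit. In the calculation, the barrier in electronic energy above the separated molecules at ωB97M-V/def2-TZVP//B3LYP-D3(BJ)/def2-SVP in the gas phase of the 1,3-dioxolan-2-yl member lies 2.5 kcal/mol below that of the cyclobutyl member.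

Next, look at the two transition states. By bond order is meant the Wiberg bond order in the IAO basis, by charge the IAO charge, at B3LYP-D3(BJ)/def2-SVP. The transition state is early in both members. The two members are about the same in the mean share of their change in bond order that the two forming bonds have made, the charge on N8, the charge on N1 and the synchronicity, all at the transition state.

The group stands on C5. The next atom to ask about is C5 itself. The calculation has C5 with a charge of 0.02 e at the transition state of the cyclobutyl member, and beside it stands C5 with a charge of 0.00 e at the transition state of the 1,3-dioxolan-2-yl member. At the methylene end, the optimised structures have C3 with a charge of -0.26 e at the transition state of the cyclobutyl member, and beside it stands C3 with a charge of -0.24 e at the transition state of the 1,3-dioxolan-2-yl member.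

Now for where the step ends: the reaction energy in electronic energy between the separate, relaxed molecules of the two sides at ωB97M-V/def2-TZVP//B3LYP-D3(BJ)/def2-SVP in the gas phase for the cyclobutyl member, -34.8 kcal/mol, is higher than that for the 1,3-dioxolan-2-yl member, -36.3 kcal/mol.

Finally, you can set the first gap beside one more comparison: the barrier in electronic energy above the separated molecules at B3LYP-D3(BJ)/def2-SVP in the gas phase for the cyclobutyl member, 14.0 kcal/mol, is higher than that for the 1,3-dioxolan-2-yl member, 11.7 kcal/mol.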